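Student: How high is the barrier when these two molecules close a ring, and what does the transition state look like?

Tutor: Let me start with what a forecaster thought who saw only the structures. The forecaster reasoned that both molecules are short of electrons. It reasoned that the trifluoromethyl group drains the four-carbon chain, and that the amide carbonyl drains the other double bond. The pairing that usually speeds such a ring closure should therefore be weak. The forecaster also thought that the placement of the two substituents around the new ring would be the less favourable one. Each of these points was expected to push the barrier upward.

On geometry, the forecaster expected two unequal forming bonds. It reasoned that the unsubstituted end of the amide's double bond carries the greater share of the accepting orbital, so that the bond to it should be the shorter one. The forecaster argued that the trifluoromethyl group would resist close approach, and that this should cancel part of the difference. From such distances the forecaster judged that the transition state would lie midway between the two sides.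

Now to the structures themselves. The whole change reads `FC(F)(F)/[CH:4]=[CH:7]/[CH:8]=[CH2:3].CNC(=O)[CH:2]=[CH2:9]>>CNC(=O)[C@@H:2]1[CH2:3][CH:8]=[CH:7][C@@H:4](C(F)(F)F)[CH2:9]1`. To fix the names, partner A is `[CH2:3]=[CH:8]/[CH:7]=[CH:4]/C(F)(F)F`, which bears C3, C4, C7 and C8, and partner B is `[CH2:9]=[CH:2]C(=O)NC`, which bears C2 and C9. Two bonds form, C3-C2 and C4-C9, and they close a ring of six carbon atoms in the product. In the drawn structures C8-C7 rises to a double bond. C3-C8 drops to a single bond, and C7-C4 and C2-C9 drop to single bonds as well. The path under study is the exo one, with the amide carbonyl s-cis to the C2-C9 double bond.

You asked what the saddle point looks like, and the two growing bonds are the place to look. The optimised structure has C3-C2 measuring 2.38 Å at the transition state. The forecast of 2.30 Å for C3-C2 came out 0.08 Å too short, which counts as a hit. The other contact appears as C4-C9 measuring 2.16 Å. For that bond, the forecast of 2.25 Å for C4-C9 came out 0.09 Å too long, which counts as a hit. At the far end, both have settled into ordinary single bonds, with C3-C2 measuring 1.54 Å at the product end of the path and C4-C9 measuring 1.54 Å.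

Lengths tell only part of it, and bond orders tell how much bonding is there. A word on definitions: bond orders are Wiberg bond orders in the IAO basis and charges are IAO charges, at B3LYP-D3(BJ)/def2-SVP. In the calculation, C3-C2 has made 30% of its change in bond order at the transition state, and C4-C9 has made 40% of its change in bond order. On average the two forming bonds stand at 35% of their change in bond order. Regarding the position of the saddle point along the path, the blind forecast that the transition state would be central does not hold: the saddle point is early.

That leaves your question about height. The convention comes before any energy: the level is ωB97M-V/def2-TZVP//B3LYP-D3(BJ)/def2-SVP in the gas phase and the energies are given in enthalpy, unless something else is named; a barrier is counted from the separated molecules. The ring closure ends with a reaction energy of -45.0 kcal/mol in enthalpy between the separate, relaxed molecules of the two sides at ωB97M-V/def2-TZVP//B3LYP-D3(BJ)/def2-SVP in the gas phase. It is worth seeing what the climb is made of, and here the 18.9 kcal/mol of electronic energy to distort partner A, the 8.7 kcal/mol of electronic energy to distort partner B and the electronic interaction energy of -17.6 kcal/mol between them add up to the barrier of 10.0 kcal/mol in electronic energy above the separated molecules at B3LYP-D3(BJ)/def2-SVP in the gas phase. The height you asked for comes out as an 18.0 kcal/mol barrier in enthalpy above the separated molecules at ωB97M-V/def2-TZVP//B3LYP-D3(BJ)/def2-SVP in the gas phase. The blind forecast of 24.0 kcal/mol for the barrier in enthalpy above the separated molecules at ωB97M-V/def2-TZVP//B3LYP-D3(BJ)/def2-SVP in the gas phase came out 6.0 kcal/mol too high.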